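Start with the groups at the reacting atoms, as you see them drawn in `CC[N+:3](=[CH2:4])[O-:7].Clc1cccc([C:2]#[N:6])c1>>CC[N:3]1[CH2:4][N:6]=[C:2](c2cccc(Cl)c2)[O:7]1`. The step drawn here, read from left to right, is a 1,3-dipolar cycloaddition of a nitrone to a cyano group. What sits on the nitrone? N3 carries the formal positive charge and an ethyl group, and it is bonded to two further reacting atoms: O7, which carries the formal negative charge, and C4, a methylene end with two hydrogens. And on the other molecule? C2 is the carbon of the cyano group, and its one substituent is a benzene ring with a chlorine atom meta to the cyano group. N6, the other end of that triple bond, carries no substituent. Which bonds change? Two bonds form: C4-N6 joins the methylene end to the cyano nitrogen, and O7-C2 joins the oxygen to the cyano carbon. C4-N3 drops to a single bond, and N6-C2 drops to a double bond. What do you get? A product with a ring of five atoms, in the drawn order N3, C4, N6, C2, O7, and with no formal charges. A solvent model enters by single points alone, on the geometries optimised in the gas phase; the zero of every barrier is the separated molecules; the barriers told here are electronic energies, all at B3LYP-D3(BJ)/def2-SVP. This step's barrier stands at 7.4 kcal/mol in the gas phase and at 9.9 kcal/mol in a conductor-like polarizable continuum model of toluene, a shift of +2.5 kcal/mol with the change of medium. Taking the 56 counted steps of the class together, this change of medium moves the barrier by +2.2 kcal/mol in the median; +0.9 kcal/mol to +3.3 kcal/mol covers eight of ten steps; this step, itself counted, lies within that span. If a further step of this class is in question, the estimate of the barrier in the conductor-like model of toluene is the value in the gas phase plus 2.2 kcal/mol, in most cases within 1.3 kcal/mol, the farthest that the span runs from its median; the margin is on the shift alone, not on how true the continuum model is; more than half of the median shift is margin here (1.3 kcal/mol of 2.2 kcal/mol): the direction carries to a further step, the size much less so. Carried out on this step, the rule gives 7.4 kcal/mol plus 2.2 kcal/mol, that is 9.6 kcal/mol, and the calculation in the conductor-like model of toluene has 9.9 kcal/mol; the gap, 0.3 kcal/mol, lies inside the margin; with nothing added the gap would be 2.5 kcal/mol.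

How often such an estimate holds was counted on some computed cases of the class; for further cases it may hold less often.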